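In `C[C:8]#[N+:4][CH2-:9].C[C:1]#[C:2]c1ccccc1Cl>>C[C:8]1=[N:4][CH2:9][C:2](c2ccccc2Cl)=[C:1]1C`, C8 bears a methyl group and is triply bonded to N4, which carries a formal positive charge, while C9 is a methylene end with a formal negative charge. On the alkyne, C1 bears a methyl group and C2 bears the aryl ring. The new bonds are C8-C1 and C9-C2. The nitrogen stays between C8 and C9, the C8-N4 triple bond drops to a double bond, and the product is a five-membered ring with a double bond between C1 and C2. The second reaction differs in one group only, the one on C2: the 2-chlorophenyl ring of `C[C:1]#[C:2]c1ccccc1Cl` gives way to the pentafluorophenyl ring of `C[C:1]#[C:2]c1c(F)c(F)c(F)c(F)c1F`. The 2-chlorophenyl ring has one chlorine, on the ring carbon next to the one bonded to C2. The pentafluorophenyl ring has fluorine on all five free ring positions. The varied group thus sits directly on an atom at which a new bond forms.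

From the structures one would expect the barrier to answer to the flow of electron density from the dipole into the alkyne. The forecaster judged the 2-chlorophenyl ring to act on the alkyne much like a plain phenyl. A pentafluorophenyl ring should pull strongly through its five fluorines and should make the alkyne a much better acceptor. The forecaster concluded that the pentafluorophenyl member would have the lower barrier; it also guessed a size for the gap.

The level is ωB97M-V/def2-TZVP//B3LYP-D3(BJ)/def2-SVP in the gas phase and the energies are given in electronic energy, unless something else is named; a barrier is counted from the complex of the two partners. On the ranking of the pair: the blind forecast that the pentafluorophenyl member would have the lower barrier holds: the barrier in electronic energy above the complex of the two partners at ωB97M-V/def2-TZVP//B3LYP-D3(BJ)/def2-SVP in the gas phase for the pentafluorophenyl member, 11.0 kcal/mol, is lower than that for the 2-chlorophenyl member, 13.3 kcal/mol. In the calculation, the barrier in electronic energy above the complex of the two partners at ωB97M-V/def2-TZVP//B3LYP-D3(BJ)/def2-SVP in the gas phase of the 2-chlorophenyl member lies 2.3 kcal/mol above that of the pentafluorophenyl member. The blind forecast of 2.5 kcal/mol for the gap by which the pentafluorophenyl member would lie below the other, both barriers taken in electronic energy above the complex of the two partners at ωB97M-V/def2-TZVP//B3LYP-D3(BJ)/def2-SVP in the gas phase, came out 0.2 kcal/mol too large, which counts as a hit.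

Now the transition states of the two members. Bond orders are Wiberg bond orders in the IAO basis and charges are IAO charges, at B3LYP-D3(BJ)/def2-SVP. As for their position on the path, the transition state is early in both members. The varied group stands on C2. The bond to ask about is C9-C2, and then C8-C1. The two members are about the same in the mean share of their change in bond order that the two forming bonds have made, the charge on C8, the charge on C9, the charge on C2 and the synchronicity, all at the transition state. The remaining alkyne carbon carries the methyl group, and the pair shows C1 with a charge of -0.03 e at the transition state of the 2-chlorophenyl member beside C1 with a charge of -0.01 e at the transition state of the pentafluorophenyl member.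

Each path ends at its ring, `CC1=NCC(c2ccccc2Cl)=C1C` for the 2-chlorophenyl member and `CC1=NCC(c2c(F)c(F)c(F)c(F)c2F)=C1C` for the pentafluorophenyl member. For this end of the step, the reaction energy in electronic energy between the minima at the two ends of the path at ωB97M-V/def2-TZVP//B3LYP-D3(BJ)/def2-SVP in the gas phase for the 2-chlorophenyl member, -89.6 kcal/mol, is higher than that for the pentafluorophenyl member, -92.6 kcal/mol.

The calculation adds a barrier for the 2-chlorophenyl member of 11.7 kcal/mol in electronic energy above the complex of the two partners at B3LYP-D3(BJ)/def2-SVP in the gas phase, and beside it stands a barrier for the pentafluorophenyl member of 9.7 kcal/mol in electronic energy above the complex of the two partners at B3LYP-D3(BJ)/def2-SVP in the gas phase.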